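`CC(=O)O/[CH:5]=[CH:6]/[CH:8]=[CH:1]/CCC[CH:9]=[CH2:7]`

Two bonds have to be made, C1-C9 and C5-C7, in the step `CC(=O)O/[CH:5]=[CH:6]/[CH:8]=[CH:1]/CCC[CH:9]=[CH2:7]>>CC(=O)O[C@@H:5]1[CH2:7][C@H:9]2CCC[C@@H:1]2[CH:8]=[CH:6]1`. No bond breaks outright. C1-C8 drops to a single bond, C6-C5 drops to a single bond, C9-C7 drops to a single bond, and C8-C6 rises to a double bond. As drawn, from left to right, this step is an intramolecular Diels-Alder reaction. In the reactant the acetoxy group stands on C5, at one terminus of the chain of four carbons C5, C6, C8 and C1. Three methylene groups tie C1 to C9, the inner carbon of the terminal alkene whose methylene end is C7. In the drawn product a five-membered ring holds C1, C9 and those three methylene groups, and a six-membered ring holds C5, C6, C8, C1, C9 and C7. The two rings share C1-C9.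

The saddle point of this step and the minima on both sides were optimised at B3LYP-D3(BJ)/def2-SVP in gas phase, and at that saddle point the ring fusion is trans. Every other level here is a single point on those structures. How high is the barrier at the geometry's own level? What barrier does each other level give, and how far does each number lie from the first?

Unless something else is named, an energy here is an electronic energy at B3LYP-D3(BJ)/def2-SVP in the gas phase and a barrier is counted from the reactant at its lowest located minimum. For the geometry's own level the calculation gives a 22.1 kcal/mol barrier in electronic energy above the reactant at its lowest located minimum at B3LYP-D3(BJ)/def2-SVP in the gas phase. A single point on the same structures yields a 19.6 kcal/mol barrier in electronic energy above the reactant at its lowest located minimum at PBE0-D3(BJ)/def2-SVP//B3LYP-D3(BJ)/def2-SVP in the gas phase. A second single point comes to a 25.2 kcal/mol barrier in electronic energy above the reactant at its lowest located minimum at M06-2X/6-311+G(d,p)//B3LYP-D3(BJ)/def2-SVP in the gas phase. A third brings a 28.4 kcal/mol barrier in electronic energy above the reactant at its lowest located minimum at ωB97X-D/def2-TZVP//B3LYP-D3(BJ)/def2-SVP in the gas phase.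

Now the reaction energies, taken on the same minima. The geometry's own level comes to a -31.4 kcal/mol reaction energy in electronic energy between the reactant and the product, each at its lowest located minimum at B3LYP-D3(BJ)/def2-SVP in the gas phase. The first single point has a -41.4 kcal/mol reaction energy in electronic energy between the reactant and the product, each at its lowest located minimum at PBE0-D3(BJ)/def2-SVP//B3LYP-D3(BJ)/def2-SVP in the gas phase. The second has a -34.3 kcal/mol reaction energy in electronic energy between the reactant and the product, each at its lowest located minimum at M06-2X/6-311+G(d,p)//B3LYP-D3(BJ)/def2-SVP in the gas phase. The third has a -34.5 kcal/mol reaction energy in electronic energy between the reactant and the product, each at its lowest located minimum at ωB97X-D/def2-TZVP//B3LYP-D3(BJ)/def2-SVP in the gas phase.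

How far, then, does each single-point barrier lie from the barrier at the geometry's own level? In the order used above, set against B3LYP-D3(BJ)/def2-SVP, PBE0-D3(BJ)/def2-SVP//B3LYP-D3(BJ)/def2-SVP lowers the barrier, counted from the reactant at its lowest located minimum, by 2.5 kcal/mol; both barriers are in electronic energy in the gas phase. Then, set against B3LYP-D3(BJ)/def2-SVP, M06-2X/6-311+G(d,p)//B3LYP-D3(BJ)/def2-SVP raises the barrier, counted from the reactant at its lowest located minimum, by 3.1 kcal/mol; both barriers are in electronic energy in the gas phase. Finally, set against B3LYP-D3(BJ)/def2-SVP, ωB97X-D/def2-TZVP//B3LYP-D3(BJ)/def2-SVP raises the barrier, counted from the reactant at its lowest located minimum, by 6.3 kcal/mol; both barriers are in electronic energy in the gas phase.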